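`C/[CH:3]=[CH:2]/[CH:8]=[CH2:4].CO/[CH:6]=[CH:7]/[N+](=O)[O-]`

Exam question: when the group on C3 of the diene is changed from methyl to trifluoromethyl, what happens to the barrier of its ring-forming reaction with `CO/[CH:6]=[CH:7]/[N+](=O)[O-]`, and what differs at the transition state?

The single change is that group. The methyl member starts from `[CH2:4]=[CH:8]/[CH:2]=[CH:3]/C`, the trifluoromethyl member from `[CH2:4]=[CH:8]/[CH:2]=[CH:3]/C(F)(F)F`, and the partner is common to both. C3 is itself a reacting atom, and the group sits directly on a carbon that gains a bond. Two bonds form, C3-C6 and C4-C7, and they close a six-membered ring; C8-C2 rises to a double bond, while C2-C3, C4-C8 and C7-C6 each drop to a single bond. Three things are open. How high is the barrier in each member? At the transition state, what has happened to the bond on the substituted carbon, and what to the bond at the opposite end of the diene? Where does each member end up in energy?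

Energies come first. Here the level is ωB97M-V/def2-TZVP//B3LYP-D3(BJ)/def2-SVP in the gas phase and the energies are given in electronic energy, unless something else is named; a barrier is counted from the separated molecules. Taking the members in turn, from the methyl member to the trifluoromethyl member the barrier in electronic energy above the separated molecules at ωB97M-V/def2-TZVP//B3LYP-D3(BJ)/def2-SVP in the gas phase goes up by 1.3 kcal/mol, from 22.6 kcal/mol to 23.9 kcal/mol.

Next come the transition states. For the language of bond progress, bond orders are Wiberg bond orders in the IAO basis, at B3LYP-D3(BJ)/def2-SVP. The transition state is early in both members. The bond to look at now is C3-C6, the new bond on the carbon bearing the changed group. In the optimised structures, C3-C6 at the transition state of the trifluoromethyl member, 2.24 Å, is longer than that bond at the transition state of the methyl member, 2.17 Å. Then comes C4-C7, the new bond at the opposite end of the diene. How do the two new bonds stand against each other inside each member? The calculation has C4-C7 at the transition state of the methyl member, 2.22 Å, is longer than C3-C6, 2.17 Å, whereas C3-C6 at the transition state of the trifluoromethyl member, 2.24 Å, is longer than C4-C7, 2.19 Å. As for what the two members share, the two members are about the same in the C4-C7 distance, the share of its change in bond order that C4-C7 has made and the share of its change in bond order that C3-C6 has made, all at the transition state. On progress in bond order, at the transition state of the trifluoromethyl member, C4-C7 and C3-C6 are about equally far along.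

The step ends at the ring product `CO[C@H]1[C@H]([N+](=O)[O-])CC=C[C@@H]1C` or `CO[C@H]1[C@H]([N+](=O)[O-])CC=C[C@@H]1C(F)(F)F`. Between these two, the reaction energy in electronic energy between the separate, relaxed molecules of the two sides at ωB97M-V/def2-TZVP//B3LYP-D3(BJ)/def2-SVP in the gas phase for the methyl member, -44.2 kcal/mol, and that for the trifluoromethyl member, -45.0 kcal/mol, are about the same. The barriers can also be read from the geometry calculation: the barrier in electronic energy above the separated molecules at B3LYP-D3(BJ)/def2-SVP in the gas phase for the methyl member, 15.7 kcal/mol, and that for the trifluoromethyl member, 16.3 kcal/mol, are about the same.

Does the C3-C6 distance at the transition state go along with the barrier here?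

In this pair the lower barrier in electronic energy above the separated molecules at ωB97M-V/def2-TZVP//B3LYP-D3(BJ)/def2-SVP in the gas phase goes with the shorter C3-C6 distance at the transition state.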